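The forecaster pictured two hydrogens passing through one closed cyclic arrangement on seeing `COC[NH2+:7][BH3-:4].C[C:6](COC(F)(F)F)=[O:2]>>COC[NH:7][BH2:4].C[C@H:6](COC(F)(F)F)[OH:2]`. The step drawn here, read from left to right, is a transfer of two hydrogens from an amine borane to a carbonyl group. Partner A is `[BH3-:4][NH2+:7]COC`, which bears B4, H7, N7 and H4, and partner B is `C[C:6](=[O:2])COC(F)(F)F`, which bears O2 and C6.

What do the drawn structures fix? In partner A, N7 carries the methoxymethyl group, H7 and B4, and B4 carries H4. N7 bears a formal positive charge and B4 a formal negative one, and on the right both formal charges are gone. In partner B, C6 carries a methyl group, O2 and a methylene end that leads to the trifluoromethoxy group. H7-O2 and H4-C6 form, H7-N7 and B4-H4 break, and C6-O2 drops to a single bond. The right side shows a neutral compound with nitrogen bound to boron, beside a secondary alcohol.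

Where should the two hydrogens stand at the transition state? The forecaster reasoned that the hydride transfer would run ahead of the proton transfer. It expected H4 to stand roughly midway between B4 and C6. H7 should stay fairly close to N7, and H7-N7 should be stretched only moderately. The forecaster pictured O2 drawing H7 in as the carbonyl acquired alkoxide character. The forecaster concluded that the transition state would be central.

How high should the climb be? The forecaster reasoned that the gas phase would offer no solvent to support a partial separation of charge. It expected the trifluoromethoxy group on the neighbour of C6 to pull density from the carbonyl and to make C6 a better hydride acceptor. It reasoned that this pull would lower the barrier relative to a plain dialkyl ketone. The forecaster judged that the methoxymethyl group on N7 would make H7 more acidic and give a slight further help.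

Now to the route of H4 in the calculation. The bond to boron runs from B4-H4 measuring 1.23 Å at the reactant end of the path to B4-H4 measuring 1.38 Å at the transition state. Two lengths describe the new bond to carbon: H4-C6 measuring 1.11 Å at the product end of the path and H4-C6 measuring 1.36 Å at the transition state. The forecast of 1.45 Å for H4-C6 proved 0.09 Å too long, which counts as a hit.

Then the route of H7. The bond to nitrogen runs from H7-N7 measuring 1.03 Å at the reactant end of the path to H7-N7 measuring 1.13 Å at the transition state. The forecast of 1.18 Å for H7-N7 proved 0.05 Å too long, which counts as a hit. At the oxygen end the computed structure has H7-O2 measuring 1.40 Å and H7-O2 measuring 0.97 Å at the product end of the path.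

How far has each bond come? The charges are IAO charges and the bond orders are of Wiberg's kind, in the IAO basis, at B3LYP-D3(BJ)/def2-SVP. The bond order of H7-O2 at the transition state, 0.27, is smaller than that of H4-C6, 0.44, and the bond order of B4-H4 at the transition state, 0.49, is smaller than that of H7-N7, 0.62. The two remaining bonds on the path appear as C6-O2 with a bond order of 1.35 at the transition state and B4-N7 with a bond order of 0.91. H4-C6 stands at 47% of its change in bond order, and B4-H4 stands at 50% of its change in bond order. On the proton's side, H7-O2 stands at 28% of its change in bond order, and H7-N7 stands at 28% of its change in bond order. The four forming and breaking bonds have made 38% of their change in bond order on average, with a synchronicity of 0.82 at the transition state. The blind forecast that the transition state would be central does not hold: the transition state is early.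

Which atoms carry the motion across the saddle? The optimised structure has a single imaginary frequency of 594i cm-1. Of the stretching of the four forming and breaking bonds in the imaginary mode, H4-C6 makes up 42%. Of the same motion, the proton's new bond has its own entry: of the stretching of the four forming and breaking bonds in the imaginary mode, H7-O2 makes up 28%.

How much charge has crossed between the partners? Partner A has given up 0.29 e of charge at the transition state, and partner B has taken up 0.29 e of charge at the transition state. Among the frontier orbitals, the gap from the HOMO of partner A to the LUMO of partner B at B3LYP-D3(BJ)/def2-SVP, 6.5 eV, is smaller than the gap from the HOMO of partner B to the LUMO of partner A at B3LYP-D3(BJ)/def2-SVP, 7.7 eV.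

What remains is the energy of the step. Unless something else is named, an energy here is an electronic energy at ωB97M-V/def2-TZVP on geometries from B3LYP-D3(BJ)/def2-SVP in the gas phase and a barrier is counted from the separated molecules. Bending the partners into shape has its price, and the electronic distortion energy of partner A at B3LYP-D3(BJ)/def2-SVP in the gas phase, 20.1 kcal/mol, and that of partner B, 20.9 kcal/mol, are about the same. Once bent, the partners meet with an electronic interaction energy of -45.1 kcal/mol between the two distorted partners at the transition state at B3LYP-D3(BJ)/def2-SVP in the gas phase. Across the whole step the calculation has a reaction energy of -23.3 kcal/mol between the separate, relaxed molecules of the two sides, in electronic energy at ωB97M-V/def2-TZVP//B3LYP-D3(BJ)/def2-SVP in the gas phase.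

And the climb itself? The calculation finds a 3.7 kcal/mol barrier above the separated molecules, in electronic energy at ωB97M-V/def2-TZVP//B3LYP-D3(BJ)/def2-SVP in the gas phase. The blind forecast of 19.0 kcal/mol for the barrier in electronic energy above the separated molecules at ωB97M-V/def2-TZVP//B3LYP-D3(BJ)/def2-SVP in the gas phase proved 15.3 kcal/mol too high.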